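`C[B:3](C)[C@H:2]1[CH:4]=[CH:6][CH:5]=[C:9]1Br>>C[B:3](C)[C@@H:4]1[CH:2]=[C:9](Br)[CH:5]=[CH:6]1`

`C[B:3](C)[C@@H:2]1[CH:4]=[CH:6][CH:5]=[C:9]1C(F)(F)F>>C[B:3](C)[C@H:4]1[CH:2]=[C:9](C(F)(F)F)[CH:5]=[CH:6]1`

The pair shown is made of two reactions of a single class: each time, from left to right as drawn, a [1,5]-sigmatropic shift of a boryl group around a cyclopentadiene ring.

The single change between the two structures is the group on C9: the bromo member has a bromine atom there, the trifluoromethyl member a trifluoromethyl group. On the left-hand side of each reaction stands a five-membered carbon ring, with C2, C4, C6, C5 and C9 in ring order. C2 is its saturated carbon, and it bears a hydrogen and B3, the boron with two methyl groups. On the right-hand side stands an isomer with the same ring, in which C4 is the saturated carbon and bears B3. The right-hand side has the new bond B3-C4, and B3-C2 is lost. Within the ring, C2-C9 rises to a double bond, C6-C5 rises to a double bond, C4-C6 drops to a single bond and C5-C9 drops to a single bond. The changed group stands on C9 on both sides. C9 is thus an end of C2-C9 and of C5-C9. It is next to C2, the carbon of the broken bond B3-C2, and C2 stands between C9 and C4, the carbon of the new bond B3-C4.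

Right-hand side less left-hand side, taken between the reactant and the product, each at its lowest located minimum: that is either member's reaction energy; neither the level nor the medium changes: each number is a reaction energy at B3LYP-D3(BJ)/def2-SVP in the gas phase; which member has the lower, that is the more negative, reaction energy is said only for differences above 1.0 kcal/mol; neither kind of energy has structures of its own: structures and harmonic frequencies are those of B3LYP-D3(BJ)/def2-SVP; free energy is meant at 298.15 K, with each molecule as an ideal gas at 1 atm.

The bromo member has a reaction energy of 1.3 kcal/mol in electronic energy, the trifluoromethyl member one of 2.1 kcal/mol: too close to call, the difference being 0.8 kcal/mol.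

Taken in free energy, the reaction energy is 1.0 kcal/mol in the bromo member's case and 2.2 kcal/mol in the trifluoromethyl member's; the two differ by 1.2 kcal/mol, with the bromo member the lower.

Run the trifluoromethyl member's reaction forwards and the bromo member's backwards, on paper: the energy of that exchange is the trifluoromethyl member's reaction energy less the bromo member's.

From electronic energy to free energy, -0.3 kcal/mol is the shift of the bromo member's reaction energy and +0.1 kcal/mol that of the trifluoromethyl member's; the difference was +0.8 kcal/mol and becomes +1.2 kcal/mol: a change of 0.4 kcal/mol.

Within the class (65 counted pairs from 50 reactions), a pair's difference changes by a median of 0.3 kcal/mol, against 0.3 kcal/mol for a reaction energy alone, both as sizes; in eight pairs out of ten the change is 0.7 kcal/mol or less; 47 pairs can be ranked in electronic energy, and in free energy the ranking is unchanged in 42, reversed in none and lost, as too close, in 5; the pairs counted for the class include this pair.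

On a further pair from this class, carry the difference in electronic energy over unchanged; eight times out of ten the difference in free energy lies within 0.7 kcal/mol of that; of the 47 ranked pairs the ranking survives in 42; in this class one reaction energy alone shifts no more than a difference changes: 0.3 kcal/mol against 0.3 kcal/mol in the median; the accuracy of the harmonic treatment is not what these counts test.

The rule, applied to this pair, misses by 0.4 kcal/mol, within the 0.7 kcal/mol allowed; the call is too close in electronic energy; in free energy the lower reaction energy belongs to the bromo member.

How often such an estimate holds was counted on some computed cases of the class; for further cases it may hold less often.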